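I start with what is drawn. The hydrogen member is `C[C:8](O[CH:3]=[O:4])=[C:1](C)C` and the amino member is `C[C:8](O[C:3](N)=[O:4])=[C:1](C)C`. In both, C8 and C1 are the two ends of a carbon-carbon double bond. C8 carries a methyl group and the ester oxygen. C1 carries two methyl groups. The ester oxygen leads on to C3, and C3 is double-bonded to O4. The one change sits on C3 itself, an atom that gets a new bond. I write out the whole step once: `C[C:8](O[CH:3]=[O:4])=[C:1](C)C>>C[C:8]12O[CH:3]1[O:4][C:1]2(C)C`. C8-C3 forms and C1-O4 forms. The four reacting atoms make a ring of four atoms, and C3, C8 and the ester oxygen end up in a ring of three.

What would the amino group do? The forecaster reasoned that its lone pair is spread into the carbonyl group and stabilizes the starting material. It reasoned that this stabilization would be lost as C3 turns tetrahedral. It thought that lone-pair interactions around C3 in the product would come too late on the path to repay this. The forecaster expected the hydrogen member to reach the transition state more easily. It also guessed a size for the gap between the two barriers.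

Now I need energies, and here energies are given in electronic energy at ωB97M-V/def2-TZVP//B3LYP-D3(BJ)/def2-SVP in the gas phase, unless something else is named, and a barrier is counted from the minimum at the reactant end of the path. On which member lies below: the blind forecast that the hydrogen member would have the lower barrier holds: the barrier in electronic energy above the minimum at the reactant end of the path at ωB97M-V/def2-TZVP//B3LYP-D3(BJ)/def2-SVP in the gas phase for the hydrogen member, 75.2 kcal/mol, is lower than that for the amino member, 77.6 kcal/mol. For the difference the calculation gives that the barrier in electronic energy above the minimum at the reactant end of the path at ωB97M-V/def2-TZVP//B3LYP-D3(BJ)/def2-SVP in the gas phase of the amino member lies 2.4 kcal/mol above that of the hydrogen member. On the size of the gap: the blind forecast of 7.0 kcal/mol for the gap by which the hydrogen member would lie below the other, both barriers taken in electronic energy above the minimum at the reactant end of the path at ωB97M-V/def2-TZVP//B3LYP-D3(BJ)/def2-SVP in the gas phase, came out 4.6 kcal/mol too large.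

I go on to the two transition states. The group sits on C3. I take the bond to C3 as my next question. The calculation gives that C8-C3 at the transition state of the hydrogen member, 1.56 Å, is shorter than C3-C8 at the transition state of the amino member, 1.62 Å. Then the other new bond, where C1-O4 at the transition state of the hydrogen member, 2.23 Å, is longer than that bond at the transition state of the amino member, 2.11 Å. For how far the bonds have come, by bond order is meant the Wiberg bond order in the IAO basis, at B3LYP-D3(BJ)/def2-SVP. In the calculation at the transition state of the hydrogen member, C1-O4 is less advanced than C8-C3, and C3-C8 is further along than C1-O4 at the transition state of the amino member. How evenly do the bonds change? The calculation finds that the synchronicity at the transition state of the hydrogen member, 0.58, is smaller than that at the transition state of the amino member, 0.70. On the mean progress it finds that the mean share of their change in bond order that the two forming bonds have made at the transition state of the hydrogen member, 54%, and that at the transition state of the amino member, 49%, are about the same, and the transition state is central in both members. Where the step ends is my next check, and the calculation gives that the reaction energy in electronic energy between the minima at the two ends of the path at ωB97M-V/def2-TZVP//B3LYP-D3(BJ)/def2-SVP in the gas phase for the hydrogen member, 33.7 kcal/mol, is lower than that for the amino member, 43.6 kcal/mol. And the lengths at the transition state, set beside the barrier?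

In this pair the lower barrier in electronic energy above the minimum at the reactant end of the path at ωB97M-V/def2-TZVP//B3LYP-D3(BJ)/def2-SVP in the gas phase goes with the longer C1-O4 distance at the transition state.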